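The bonds to settle can be read straight from the labelled reaction `C[C:6](=[CH2:3])[CH-:2][N+:1](c1cccc(C#N)c1)=[CH2:8]>>C[C:6]1=[CH:2][N:1](c2cccc(C#N)c2)[CH2:8][CH2:3]1`: C8-C3 has to be made, and nothing is drawn as coming apart outright. As drawn, from left to right, this step is a 1,5-electrocyclisation of a C-vinyl azomethine ylide.

On the left stands `[CH2:3]=[C:6](C)[CH-:2][N+:1](=[CH2:8])c1cccc(C#N)c1`, an open chain of five atoms with a pair of opposite formal charges in it. Reading along the chain, C8 is a methylene end, double-bonded to N1. N1 carries the formal positive charge and the aryl group, and it is also bonded to C2. C2 is a carbon with one hydrogen, and it carries the formal negative charge. C2 is bonded to C6, and C6 is double-bonded to C3, the second methylene end. So the chain holds two double bonds, one at each end, with the charged pair of atoms N1 and C2 between them.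

The groups on these atoms are few. C6 carries a methyl group. The aryl group on N1 is a phenyl ring with a cyano group at the meta position. C8 and C3 carry two hydrogens each and nothing else.

On the right stands `C[C:6]1=[CH:2][N:1](c2cccc(C#N)c2)[CH2:8][CH2:3]1`. The two methylene ends are now joined, so N1, C2, C6, C3 and C8 make a five-membered ring. The formal charges have gone, and N1 is a neutral nitrogen with three single bonds, to the aryl group, to C2 and to C8.

Now the bookkeeping for the rest of the chain. N1-C8 drops to a single bond. C6-C3 drops to a single bond. C2-C6 rises to a double bond. That leaves one double bond in the new ring, between the carbon bearing the methyl group and the carbon attached to nitrogen. No hydrogen moves in this step: C2 keeps its one, while C3 and C8 keep two each and become ring methylene groups. The aryl group stays on N1 from left to right, and the methyl group stays on C6.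

At B3LYP-D3(BJ)/def2-SVP in the gas phase: electronic energies, counted from the minimum at the reactant end of the path; a bond's progress is the share made of its change in Wiberg bond order between the path's two ends. This step's barrier is 7.7 kcal/mol and its reaction energy -47.9 kcal/mol. The saddle point has C8-C3 at 2.53 Å (bond order 0.41). 30%: so far the forming bond has come at the saddle point; over 104 steps of the class, computed alike, the median is 31%, and the middle eight tenths run from 30% to 33%: this step lies at the lower edge of that span, within a point of its end. Cut in two at their median reaction energy, -41.0 kcal/mol, these steps stand so: the more downhill half has its saddle points at a median of 31%, the other half at 32%: within a point of each other: in this class the two halves do not part; this step is of the more downhill half. Three classes computed alike, in the order of their median reaction energies, each with that median and with the median of how far the bonds have come at its saddle points: this step's class, 104 steps: -41.0 kcal/mol, 31%; a Diels-Alder reaction of a 2-pyrone with an alkyne, 375 steps: -32.2 kcal/mol, 33%; a ring opening of an aziridine to an azomethine ylide, 51 steps: -1.2 kcal/mol, 58%. On a next step of this step's class allow for 2 points to either side of the class's median: eight of ten or more of its steps lie within that. At the more reliable ωB97M-V/def2-TZVP the median reaction energy for the ring opening of an aziridine to an azomethine ylide would be about +7 kcal/mol in place of -1.2 kcal/mol, so over half of the steps counted for it are uphill, not downhill.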